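How high is the barrier of the step `C[S@@:3](=[O:5])[C:6](C)(CCC=O)[CH3:2]>>C[S:3][OH:5].C[C:6](CCC=O)=[CH2:2]`, and how far does that number differ from level to level?

H2-O5 has to form, while H2-C2 and C6-S3 have to break. C2-C6 rises to a double bond, which gives the alkene `[CH2:2]=[C:6](C)CCC=O` with its aldehyde end untouched. S3 leaves C6 carrying O5, S3-O5 drops to a single bond, and O5 now carries the former H2, which gives `CSO`. The step drawn here, read from left to right, is a sulfoxide syn elimination.

The saddle point and the minima on both sides were optimised at B3LYP-D3(BJ)/def2-SVP, and each other level here is a single point on those same structures. Two things stay open. What height does the barrier have at the level of the structures? What does each other level do to that height, and what energy does the whole step have? The level is B3LYP-D3(BJ)/def2-SVP in the gas phase, the energies are given in electronic energy and a barrier is counted from the reactant at its lowest located minimum, unless something else is named.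

The shifts in the barrier come first, one level at a time. With the first single point, which swaps the basis set alone, set against B3LYP-D3(BJ)/def2-SVP, B3LYP-D3(BJ)/6-31G(d)//B3LYP-D3(BJ)/def2-SVP raises the barrier, counted from the reactant at its lowest located minimum, by 3.2 kcal/mol; both barriers are in electronic energy in the gas phase. With the second, which swaps both functional and basis set, set against B3LYP-D3(BJ)/def2-SVP, PBE0-D3(BJ)/def2-TZVP//B3LYP-D3(BJ)/def2-SVP raises the barrier, counted from the reactant at its lowest located minimum, by 6.9 kcal/mol; both barriers are in electronic energy in the gas phase. With the third, which keeps that basis set under a different functional, set against B3LYP-D3(BJ)/def2-SVP, ωB97M-V/def2-TZVP//B3LYP-D3(BJ)/def2-SVP raises the barrier, counted from the reactant at its lowest located minimum, by 10.5 kcal/mol; both barriers are in electronic energy in the gas phase. With the fourth, which swaps functional and basis set once again, set against B3LYP-D3(BJ)/def2-SVP, ωB97X-D/6-311+G(d,p)//B3LYP-D3(BJ)/def2-SVP raises the barrier, counted from the reactant at its lowest located minimum, by 5.8 kcal/mol; both barriers are in electronic energy in the gas phase. With the fifth, which keeps that functional on the basis set of the second and third, set against B3LYP-D3(BJ)/def2-SVP, ωB97X-D/def2-TZVP//B3LYP-D3(BJ)/def2-SVP raises the barrier, counted from the reactant at its lowest located minimum, by 9.8 kcal/mol; both barriers are in electronic energy in the gas phase.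

The heights themselves come in the same order of levels, headed by the level of the structures. Keeping the structures of the saddle point and of the minima on both sides as B3LYP-D3(BJ)/def2-SVP gave them, the barrier in electronic energy above the reactant at its lowest located minimum in the gas phase is 25.4 kcal/mol at B3LYP-D3(BJ)/def2-SVP, 28.6 kcal/mol at B3LYP-D3(BJ)/6-31G(d), 32.3 kcal/mol at PBE0-D3(BJ)/def2-TZVP, 35.9 kcal/mol at ωB97M-V/def2-TZVP, 31.2 kcal/mol at ωB97X-D/6-311+G(d,p) and 35.2 kcal/mol at ωB97X-D/def2-TZVP.

The energy of the whole step remains, from the separate molecules on the left to the separate molecules on the right. The first figure is a reaction energy of 14.5 kcal/mol at B3LYP-D3(BJ)/def2-SVP in the gas phase, in electronic energy, between the separate, relaxed molecules of the two sides. The single point that swaps the basis set alone brings a reaction energy of 18.0 kcal/mol at B3LYP-D3(BJ)/6-31G(d)//B3LYP-D3(BJ)/def2-SVP in the gas phase, in electronic energy, between the separate, relaxed molecules of the two sides. Next stands a reaction energy of 22.7 kcal/mol at PBE0-D3(BJ)/def2-TZVP//B3LYP-D3(BJ)/def2-SVP in the gas phase, in electronic energy, between the separate, relaxed molecules of the two sides. The third single point brings a reaction energy of 18.5 kcal/mol at ωB97M-V/def2-TZVP//B3LYP-D3(BJ)/def2-SVP in the gas phase, in electronic energy, between the separate, relaxed molecules of the two sides. The fourth brings a reaction energy of 12.1 kcal/mol at ωB97X-D/6-311+G(d,p)//B3LYP-D3(BJ)/def2-SVP in the gas phase, in electronic energy, between the separate, relaxed molecules of the two sides. The fifth brings a reaction energy of 18.5 kcal/mol at ωB97X-D/def2-TZVP//B3LYP-D3(BJ)/def2-SVP in the gas phase, in electronic energy, between the separate, relaxed molecules of the two sides.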